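`COC[C@@H:7](C)[CH2:3][O:5][CH:9]=[O:1]>>COC[C:7](C)=[CH2:3].[O:5]=[CH:9][OH:1]`

`C[C@H:7](c1ccccc1)[CH2:3][O:5][CH:9]=[O:1]>>C[C:7](c1ccccc1)=[CH2:3].[O:5]=[CH:9][OH:1]`

Each of the two reactions drawn here, read from left to right, is an ester pyrolysis (syn elimination of an acid from a carboxylic or carbonic ester).

What stays the same in both reactions is the reacting core: a formate ester in which O5 links the formyl carbon C9 to the methylene carbon C3, with C9 doubly bonded to O1 and C3 joined to the tertiary carbon C7, which carries H7 and a methyl group. In the methoxymethyl member and the phenyl member alike, the H7-O1 bond forms, H7-C7 breaks, and C3-O5 breaks in the same step. C7-C3 rises to a double bond, O5-C9 rises to a double bond, and C9-O1 drops to a single bond. The reacting atoms H7, C7, C3, O5, C9 and O1 form a ring of six atoms at the transition state. The one group changed stands directly on C7, a reacting atom that exchanges its bond to H7 for a double bond to C3. In the methoxymethyl member this group is a methylene carrying a methoxy group; in the phenyl member it is a benzene ring bonded through one ring carbon. Each member gives two products: formic acid, with the former H7 on O1, and an alkene with a terminal methylene at C3 and, on C7, the methyl group and the varied group.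

Each structure is the one optimised at B3LYP-D3(BJ)/def2-SVP, whatever the level of its energy; all barriers here are electronic energies in the gas phase; the two barriers have one kind of zero: the reactant at its lowest located minimum; no lower barrier is named where the two lie within 1.0 kcal/mol.

The methoxymethyl member comes to a barrier of 56.6 kcal/mol at M06-2X/def2-TZVP, the phenyl member to one of 53.5 kcal/mol; the gap is 3.1 kcal/mol, and the lower barrier is the phenyl member's.

At ωB97M-V/def2-TZVP the calculation gives 53.9 kcal/mol for the methoxymethyl member and 51.9 kcal/mol for the phenyl member; between the two lies a gap of 2.0 kcal/mol, the phenyl member being the lower.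

The change from M06-2X/def2-TZVP to ωB97M-V/def2-TZVP moves the methoxymethyl member's barrier by -2.7 kcal/mol and the phenyl member's by -1.6 kcal/mol; the gap, the phenyl member's barrier less the methoxymethyl member's, goes from -3.1 kcal/mol to -2.0 kcal/mol: a move of 1.1 kcal/mol.

Over 154 counted pairs, made of 164 reactions of this class, a barrier's move has a median size of 2.5 kcal/mol, a gap's move one of 0.3 kcal/mol, and eight of ten gaps move by no more than 0.8 kcal/mol; counted over the 100 pairs whose gap is called at M06-2X/def2-TZVP: the same order at ωB97M-V/def2-TZVP in 98, the other order in none, too close to call in 2; this pair is one of those counted.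

For a further pair of this class, the gap at ωB97M-V/def2-TZVP is estimated as the gap at M06-2X/def2-TZVP, plus or minus 0.8 kcal/mol in eight cases of ten; a single barrier is another matter: its median move, 2.5 kcal/mol, is at least twice the gap's, 0.3 kcal/mol; the 0.8 kcal/mol comes from the spread of the gaps' moves and holds nothing of the error of either level.

This pair's own move of the gap, 1.1 kcal/mol, lies beyond the 0.8 kcal/mol of eight in ten; the phenyl member has the lower barrier at M06-2X/def2-TZVP and at ωB97M-V/def2-TZVP alike: the order holds.

How often such an estimate holds was counted on some computed cases of the class; for further cases it may hold less often.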